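`C/[N+:8]([O-:4])=[CH:1]/c1ccc(F)cc1.C[C:3]#[C:6]CC#N`

I start with the ring. The reacting atoms form a ring of five: C1, N8, O4, C6 and C3. The reaction as drawn is `C/[N+:8]([O-:4])=[CH:1]/c1ccc(F)cc1.C[C:3]#[C:6]CC#N>>C[N:8]1[O:4][C:6](CC#N)=[C:3](C)[C@@H:1]1c1ccc(F)cc1`. As drawn, from left to right, this step is a 1,3-dipolar cycloaddition of a nitrone to an alkyne.

Now I read the left side. C1 carries one hydrogen and a benzene ring with a fluorine opposite the point of attachment. C1 is double-bonded to N8. N8 carries a methyl group and O4. N8 has a formal plus charge. O4 has a formal minus charge. That is one partner.

Now the other partner. C3 and C6 are joined by a triple bond. C3 carries a methyl group. C6 carries a methylene group, and that methylene carries the cyano group.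

Now I read the right side. C1 is bonded to C3. O4 is bonded to C6. So I have two new bonds: C1-C3 forms and O4-C6 forms. C1-N8 drops to a single bond. C3-C6 is triple on the left and double on the right. N8 and O4 carry no formal charge on the right, and they stay joined. The drawn product is a five-membered ring with N8 next to O4. The methyl on N8, the fluorinated benzene ring and the cyano group stand outside that ring.

I commit to that map. Energies and bond orders come next, and I fix their terms. Here the level is B3LYP-D3(BJ)/def2-SVP in the gas phase, energies are told in electronic energy and a barrier is measured from the complex of the two partners, save where something else is named. The charges are IAO charges and the bond orders are of Wiberg's kind, in the IAO basis.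

Now I walk the path. I watch C1 and C3, and O4 and C6. Once 3% of the stretch of the path in which the bonds change lies behind, the electronic energy at B3LYP-D3(BJ)/def2-SVP in the gas phase has come to 13.1 kcal/mol above the complex of the two partners; C1-C3 measures 2.68 Å (bond order 0.05), O4-C6 measures 2.42 Å (0.07).

Where does the transition state lie? 43% of the stretch of the path in which the bonds change lies before the transition state.

How high does it stand? The calculation gives a 24.1 kcal/mol barrier in electronic energy above the complex of the two partners at B3LYP-D3(BJ)/def2-SVP in the gas phase. Next to that stands a 25.4 kcal/mol barrier in electronic energy above the complex of the two partners at ωB97M-V/def2-TZVP//B3LYP-D3(BJ)/def2-SVP in the gas phase.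

How early or late is it? At the transition state the two forming bonds stand, on average, at 34% of their change in bond order; under 40% counts as early and over 60% as late, so it is early; the per cent of the stretch measures something else, the place on the way. The path has a single stage.

I return to C1 and C3, and to O4 and C6. Once 100% of the stretch of the path in which the bonds change lies behind, the electronic energy at B3LYP-D3(BJ)/def2-SVP in the gas phase has come to 19.2 kcal/mol below the complex of the two partners; C1-C3 measures 1.58 Å (bond order 0.93), O4-C6 measures 1.42 Å (0.98). The path goes on beyond the point at 100% of that stretch: the energy there is still 10.7 kcal/mol above the minimum at the product end of the path. The step as a whole comes to a -29.9 kcal/mol reaction energy in electronic energy between the minima at the two ends of the path at B3LYP-D3(BJ)/def2-SVP in the gas phase.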